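`C[Si](C)(C)[C-:9]([CH:3]=[CH2:7])[N+:8](C)=[CH2:5]`

The two reactions differ in one group: the substituent on C9 is trimethylsilyl in one member and tert-butyl in the other, and the rest of the molecule is the same. The trimethylsilyl member is drawn as `C[Si](C)(C)[C-:9]([CH:3]=[CH2:7])[N+:8](C)=[CH2:5]>>C[Si](C)(C)[C:9]1=[CH:3][CH2:7][CH2:5][N:8]1C` and the tert-butyl member as `CC(C)(C)[C-:9]([CH:3]=[CH2:7])[N+:8](C)=[CH2:5]>>CC(C)(C)[C:9]1=[CH:3][CH2:7][CH2:5][N:8]1C`. Each reactant carries a formal negative charge on C9 and a formal positive charge on N8. From C9 two arms reach out: one runs through C3 to the methylene end C7, doubly bonded to C3, and the other through N8 to the methylene end C5, doubly bonded to N8. Joining the two methylene ends closes a ring, and the product of the trimethylsilyl member, `C[N:8]1[CH2:5][CH2:7][CH:3]=[C:9]1[Si](C)(C)C`, holds a five-membered ring. As drawn, C5-C7 forms, C9-C3 rises to a double bond, N8-C5 drops to a single bond and C3-C7 drops to a single bond.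

The varied group is bonded directly to C9. C9 is an end of C9-C3, a bond that changes its order, and it is no end of C5-C7, the one new bond; C3 and N8 stand between it and the two atoms that join. How high is the barrier with each group? What does C5-C7 look like at each transition state? Where does each step end?

For the energies that follow, barriers are counted from the reactant at its lowest located minimum; unless something else is named they are given in electronic energy, in the gas phase, at ωB97M-V/def2-TZVP//B3LYP-D3(BJ)/def2-SVP. In the calculation, from the trimethylsilyl member to the tert-butyl member the barrier in electronic energy above the reactant at its lowest located minimum at ωB97M-V/def2-TZVP//B3LYP-D3(BJ)/def2-SVP in the gas phase goes down by 3.8 kcal/mol, from 8.5 kcal/mol to 4.7 kcal/mol.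

Each transition state can now be read on its own terms, starting from the one bond that forms. How long is C5-C7 at each saddle point? The optimised structures show that C5-C7 at the transition state of the tert-butyl member, 2.50 Å, is longer than that bond at the transition state of the trimethylsilyl member, 2.44 Å. For the bonds, the bond orders are of Wiberg's kind, in the IAO basis, at B3LYP-D3(BJ)/def2-SVP. Read that way, the share of its change in bond order that C5-C7 has made at the transition state of the tert-butyl member, 25%, is smaller than that at the transition state of the trimethylsilyl member, 32%. For the position of the saddle point on the path, the transition state is early in both members.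

The remaining question is where each step ends. Comparing each product with its reactant, the reaction energy in electronic energy between the separate, relaxed molecules of the two sides at ωB97M-V/def2-TZVP//B3LYP-D3(BJ)/def2-SVP in the gas phase for the trimethylsilyl member, -47.3 kcal/mol, is higher than that for the tert-butyl member, -54.3 kcal/mol. One further pair of barriers belongs beside these. The barrier in electronic energy above the reactant at its lowest located minimum at B3LYP-D3(BJ)/def2-SVP in the gas phase for the trimethylsilyl member, 9.2 kcal/mol, is higher than that for the tert-butyl member, 6.3 kcal/mol.

And the C5-C7 distance at the transition state: does it go along with the barrier in this pair?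

In this pair the lower barrier in electronic energy above the reactant at its lowest located minimum at ωB97M-V/def2-TZVP//B3LYP-D3(BJ)/def2-SVP in the gas phase goes with the longer C5-C7 distance at the transition state.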